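`O=C1CC[N+:7](=[CH2:6])[N-:1]1.C[Si](C)(C)[C:4]#[CH:9]>>C[Si](C)(C)[C:4]1=[CH:9][N:1]2C(=O)CC[N:7]2[CH2:6]1`

`O=C1CC[N+:7](=[CH2:6])[N-:1]1.CC(C)(C)[C:4]#[CH:9]>>CC(C)(C)[C:4]1=[CH:9][N:1]2C(=O)CC[N:7]2[CH2:6]1`

Each of the two reactions drawn here, read from left to right, is a 1,3-dipolar cycloaddition of an azomethine imine to an alkyne.

Shared by both reactions: the azomethine imine. It is neutral overall and has a five-membered ring, with N1 and N7 bonded to each other, a carbonyl carbon on N1, and two methylene carbons linking that carbonyl to N7. N1 carries the negative formal charge, N7 the positive one, and N7 holds a double bond to the exocyclic methylene carbon C6. The partner in each case is a terminal alkyne, C4 triple-bonded to C9, with a hydrogen on C9. The bond changes are identical in the two reactions: C6-C4 forms and N1-C9 forms, C6-N7 drops to a single bond, and C4-C9 drops to a double bond. Nothing breaks outright. One group differs, and it sits directly on C4, an atom that takes a new bond: the trimethylsilyl member has silicon bonded to C4, the tert-butyl member a quaternary carbon. Each product is neutral, with no formal charges left, and has two five-membered rings sharing the nitrogen-nitrogen bond. In the new ring, the group stays on C4, at one end of the remaining carbon-carbon double bond, and C6 is a methylene between C4 and N7.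

A gap is called only where it is larger than 1.0 kcal/mol; both media use one set of geometries, optimised in the gas phase; the numbers compared are electronic energies at B3LYP-D3(BJ)/def2-SVP; either member's barrier starts from the separated molecules.

The trimethylsilyl member comes to a barrier of 3.6 kcal/mol in the gas phase, the tert-butyl member to one of 7.2 kcal/mol: the two lie 3.6 kcal/mol apart, and the trimethylsilyl member has the lower barrier.

In a conductor-like polarizable continuum model of acetonitrile, the trimethylsilyl member has a barrier of 9.1 kcal/mol and the tert-butyl member one of 12.4 kcal/mol; the trimethylsilyl member's is the lower by 3.3 kcal/mol.

The trimethylsilyl member's barrier moves by +5.5 kcal/mol from the gas phase to the conductor-like model of acetonitrile, the tert-butyl member's by +5.2 kcal/mol; the gap, the tert-butyl member's barrier less the trimethylsilyl member's, goes from +3.6 kcal/mol to +3.3 kcal/mol: a move of 0.3 kcal/mol.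

Over 150 counted pairs, made of 171 reactions of this class, 3.3 kcal/mol is the median size of a barrier's move and 0.6 kcal/mol that of a gap's; eight of ten gaps move by 1.2 kcal/mol or less; taken over the 104 pairs whose gap is called in the gas phase: the same order in the conductor-like model of acetonitrile in 83, the other order in none, too close to call in 21; this pair is one of those counted.

Turning to a further pair of the class, the gap in the gas phase stands for the gap in the conductor-like model of acetonitrile, give or take 1.2 kcal/mol in eight cases of ten; against a gap's 0.6 kcal/mol, a barrier's own median move is 3.3 kcal/mol: twice as much or more; these numbers are on the change of medium alone, not on how true the continuum model is.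

For this pair the gap's move is 0.3 kcal/mol: within the 1.2 kcal/mol that covers eight cases of ten; the trimethylsilyl member has the lower barrier in the gas phase and in the conductor-like model of acetonitrile alike: the order holds.

How often such an estimate holds was counted on some computed cases of the class; for further cases it may hold less often.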